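What barrier does each level of theory give for the step `Br[C:1]([CH:7]=[CH2:5])=[CH2:2].CC1(C)CC(C)(C)[C:6]1=[S:9]>>CC1(C)CC(C)(C)[C:6]12[CH2:5][CH:7]=[C:1](Br)[CH2:2][S:9]2`, and what separates each of those barriers from the one at the level of the geometry?

Two bonds have to be made: C5-C6 and C2-S9. Each starts from a methylene end of the diene and runs to an atom of the thiocarbonyl group, C5 to its carbon and C2 to its sulfur. No pair of bonded atoms comes apart as drawn. Instead, C6-S9 drops to a single bond, C5-C7 drops to a single bond and C1-C2 drops to a single bond, while C7-C1 rises to a double bond. Bromine stays on C1. The ring S9, C2, C1, C7, C5, C6 in the product has six atoms and shares C6 with the four-membered ring of the starting thiocarbonyl compound, whose two carbons next to C6 each carry two methyl groups. The step drawn here, read from left to right, is a hetero-Diels-Alder reaction of a diene with a thiocarbonyl compound.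

The saddle point of this step and the minima on both sides were optimised at B3LYP-D3(BJ)/def2-SVP in the gas phase, and every other level is a single point on those geometries. Two questions stand open. How high is the barrier at the level of the geometry itself? What do the other levels give for this saddle point? Unless the sentence names something else, read every energy as electronic energy at B3LYP-D3(BJ)/def2-SVP in the gas phase and every barrier as measured from the separated molecules.

The step has to cross a 13.5 kcal/mol barrier in electronic energy above the separated molecules at B3LYP-D3(BJ)/def2-SVP in the gas phase. The first single point yields a 25.5 kcal/mol barrier in electronic energy above the separated molecules at B3LYP/def2-SVP//B3LYP-D3(BJ)/def2-SVP in the gas phase. Next in the calculation comes a 16.5 kcal/mol barrier in electronic energy above the separated molecules at M06-2X/6-31G(d)//B3LYP-D3(BJ)/def2-SVP in the gas phase. The third single point has an 18.7 kcal/mol barrier in electronic energy above the separated molecules at ωB97X-D/def2-SVP//B3LYP-D3(BJ)/def2-SVP in the gas phase. The fourth has a 21.6 kcal/mol barrier in electronic energy above the separated molecules at ωB97X-D/def2-TZVP//B3LYP-D3(BJ)/def2-SVP in the gas phase.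

Now the reaction energies, with the levels in the same order. Where does the product lie against the separated reactants? The level of the geometry has a reaction energy that comes to -34.3 kcal/mol in electronic energy between the separate, relaxed molecules of the two sides at B3LYP-D3(BJ)/def2-SVP in the gas phase. The first single point yields a reaction energy that comes to -21.5 kcal/mol in electronic energy between the separate, relaxed molecules of the two sides at B3LYP/def2-SVP//B3LYP-D3(BJ)/def2-SVP in the gas phase. The second has a reaction energy that comes to -38.2 kcal/mol in electronic energy between the separate, relaxed molecules of the two sides at M06-2X/6-31G(d)//B3LYP-D3(BJ)/def2-SVP in the gas phase. The third has a reaction energy that comes to -39.7 kcal/mol in electronic energy between the separate, relaxed molecules of the two sides at ωB97X-D/def2-SVP//B3LYP-D3(BJ)/def2-SVP in the gas phase. The fourth has a reaction energy that comes to -34.4 kcal/mol in electronic energy between the separate, relaxed molecules of the two sides at ωB97X-D/def2-TZVP//B3LYP-D3(BJ)/def2-SVP in the gas phase.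

What remains is each barrier set against the level of the geometry, with the single points in the order used so far. For the first of them, with B3LYP-D3(BJ)/def2-SVP as the reference, B3LYP/def2-SVP//B3LYP-D3(BJ)/def2-SVP gives a barrier, counted from the separated molecules, that is 12.0 kcal/mol higher, in electronic energy in the gas phase. For the second, with B3LYP-D3(BJ)/def2-SVP as the reference, M06-2X/6-31G(d)//B3LYP-D3(BJ)/def2-SVP gives a barrier, counted from the separated molecules, that is 3.0 kcal/mol higher, in electronic energy in the gas phase. For the third, with B3LYP-D3(BJ)/def2-SVP as the reference, ωB97X-D/def2-SVP//B3LYP-D3(BJ)/def2-SVP gives a barrier, counted from the separated molecules, that is 5.2 kcal/mol higher, in electronic energy in the gas phase. For the fourth, with B3LYP-D3(BJ)/def2-SVP as the reference, ωB97X-D/def2-TZVP//B3LYP-D3(BJ)/def2-SVP gives a barrier, counted from the separated molecules, that is 8.1 kcal/mol higher, in electronic energy in the gas phase.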